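`C/[C:5]([CH:6]=[C:2]=N)=[CH:7]/O`

Look at the ring of four reacting atoms at the saddle point: C2, C6, C5 and C7. You find them in the open chain `C/[C:5]([CH:6]=[C:2]=N)=[CH:7]/O`, where C7 carries the hydroxyl group, C5 the methyl group, and C2 is the middle carbon of the cumulated unit that ends in nitrogen. What has to happen for the chain to become `[H]/N=[C:2]1\[CH:6]=[C:5](C)[CH:7]1O`? One new bond: C7-C2 forms, and it joins the two ends of the chain. The drawn structures tell you the rest. C5-C7 drops to a single bond. C5-C6 rises to a double bond. C6-C2 drops to a single bond. The nitrogen keeps its double bond to C2 and stays outside the ring, and the hydroxyl group stays on C7.

Now the questions that the drawing leaves open. How high is the barrier for this closure? And how does the number differ when you evaluate the same stationary points with other levels? Before any energy, fix the convention: what follows is electronic energy at B3LYP-D3(BJ)/def2-SVP in the gas phase wherever nothing else is named, with each barrier counted from the minimum at the reactant end of the path.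

Take the geometry's own level to begin with. The closure has a 46.2 kcal/mol barrier in electronic energy above the minimum at the reactant end of the path at B3LYP-D3(BJ)/def2-SVP in the gas phase, and the product side comes with a 3.5 kcal/mol reaction energy in electronic energy between the minima at the two ends of the path at B3LYP-D3(BJ)/def2-SVP in the gas phase.

What remains when you leave the dispersion correction out? The calculation finds a 46.1 kcal/mol barrier in electronic energy above the minimum at the reactant end of the path at B3LYP/def2-SVP//B3LYP-D3(BJ)/def2-SVP in the gas phase, beside a 3.0 kcal/mol reaction energy in electronic energy between the minima at the two ends of the path at B3LYP/def2-SVP//B3LYP-D3(BJ)/def2-SVP in the gas phase. As for the correction itself, at B3LYP-D3(BJ)/def2-SVP, in electronic energy, the D3(BJ) dispersion term moves the barrier, counted from the minimum at the reactant end of the path, by 0.1 kcal/mol, which counts as about the same.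

Next, change both the density functional and the basis set. There you obtain a 47.4 kcal/mol barrier in electronic energy above the minimum at the reactant end of the path at M06-2X/def2-TZVP//B3LYP-D3(BJ)/def2-SVP in the gas phase, along with a 2.1 kcal/mol reaction energy in electronic energy between the minima at the two ends of the path at M06-2X/def2-TZVP//B3LYP-D3(BJ)/def2-SVP in the gas phase. How does that stand against the starting level? Here, set against B3LYP-D3(BJ)/def2-SVP, M06-2X/def2-TZVP//B3LYP-D3(BJ)/def2-SVP raises the barrier, counted from the minimum at the reactant end of the path, by 1.2 kcal/mol, both in electronic energy in the gas phase.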